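I start from what is drawn: `[cH:5]1[cH:1][n:7][n:8][cH:9][n:11]1.C1CC([CH:2]=[CH2:4])C1>>C1CC([C@@H:2]2[C@H:1]3[CH:5]=[N:11][C@H:9]([N:8]=[N:7]3)[CH2:4]2)C1`. The six-membered ring carries three nitrogens, N7, N8 and N11, and each of its three carbons bears a hydrogen. C1 has N7 and C5 as ring neighbours. C9 stands between N8 and N11. C1 reaches C9 through N7 and N8 on one side and through C5 and N11 on the other. In the alkene, the four-membered carbon ring sits directly on C2, and C4 is a bare methylene end. So the substituent stands on a reacting atom.

The step drawn here, read from left to right, is a Diels-Alder reaction of an azine with an alkene.

I commit to the bond changes. Two bonds form, C1-C2 and C9-C4. C2-C4 drops to a single bond. N7-N8 rises to a double bond, and C5-N11 rises to a double bond. Nothing leaves in this step: N7 and N8 stay in the product as a bridge between C1 and C9.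

Now the structures behind the energies. The saddle point and the minima on both sides were optimised at B3LYP-D3(BJ)/def2-SVP. Every other level I use is a single point on those structures.

So I have three questions. How high is the barrier? What is the reaction energy? How far does each differ from level to level?

Barriers are counted from the separated molecules; unless something else is named they are given in electronic energy, in the gas phase, at B3LYP-D3(BJ)/def2-SVP. At the level of the optimisation, the calculation gives a 14.3 kcal/mol barrier in electronic energy above the separated molecules at B3LYP-D3(BJ)/def2-SVP in the gas phase. For the whole step I write down a -16.8 kcal/mol reaction energy in electronic energy between the separate, relaxed molecules of the two sides at B3LYP-D3(BJ)/def2-SVP in the gas phase.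

I turn to the next basis set. Here I get a 17.9 kcal/mol barrier in electronic energy above the separated molecules at B3LYP-D3(BJ)/def2-TZVP//B3LYP-D3(BJ)/def2-SVP in the gas phase. Its partner for the whole step is a -11.4 kcal/mol reaction energy in electronic energy between the separate, relaxed molecules of the two sides at B3LYP-D3(BJ)/def2-TZVP//B3LYP-D3(BJ)/def2-SVP in the gas phase. From B3LYP-D3(BJ)/def2-SVP to B3LYP-D3(BJ)/def2-TZVP//B3LYP-D3(BJ)/def2-SVP the barrier, counted from the separated molecules, rises by 3.6 kcal/mol; both barriers are in electronic energy in the gas phase.

Now I go back to the basis set of the optimisation and take another functional. This single point has a 16.6 kcal/mol barrier in electronic energy above the separated molecules at ωB97X-D/def2-SVP//B3LYP-D3(BJ)/def2-SVP in the gas phase. The step itself comes out as a -23.0 kcal/mol reaction energy in electronic energy between the separate, relaxed molecules of the two sides at ωB97X-D/def2-SVP//B3LYP-D3(BJ)/def2-SVP in the gas phase. From B3LYP-D3(BJ)/def2-SVP to ωB97X-D/def2-SVP//B3LYP-D3(BJ)/def2-SVP the barrier, counted from the separated molecules, rises by 2.3 kcal/mol; both barriers are in electronic energy in the gas phase.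

One level remains, with a functional and a basis set of its own. I note a 14.7 kcal/mol barrier in electronic energy above the separated molecules at M06-2X/6-311+G(d,p)//B3LYP-D3(BJ)/def2-SVP in the gas phase. For the step I note a -20.8 kcal/mol reaction energy in electronic energy between the separate, relaxed molecules of the two sides at M06-2X/6-311+G(d,p)//B3LYP-D3(BJ)/def2-SVP in the gas phase. From B3LYP-D3(BJ)/def2-SVP to M06-2X/6-311+G(d,p)//B3LYP-D3(BJ)/def2-SVP the barrier, counted from the separated molecules, moves by 0.4 kcal/mol, which counts as about the same; both barriers are in electronic energy in the gas phase.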